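Look first at the four-membered ring of `C[C@@H:1]1[C:7](=O)[CH:6]=[C:5]1C1CCCC1`. C1 carries a methyl group and a hydrogen, and C5 beside it carries a cyclopentyl group. C5 and C6 share the ring's double bond, C6 carries a hydrogen, and C7 is the carbonyl carbon, bonded to both C6 and C1. What does the drawing ask of this ring? Here is the whole step with its labels: `C[C@@H:1]1[C:7](=O)[CH:6]=[C:5]1C1CCCC1>>C/[CH:1]=[C:5](/C1CCCC1)[CH:6]=[C:7]=O`.

As drawn, from left to right, this step is an electrocyclic ring opening of a cyclobutenone to a vinylketene.

Read the two sides against each other and you see what has to change. C7-C1 breaks. C5-C1 rises to a double bond, C6-C5 drops to a single bond, and C7-C6 rises to a double bond.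

The saddle point and the minima on both sides were optimised at B3LYP-D3(BJ)/def2-SVP in gas phase, and every other level you meet today is a single point on those geometries. So what is open? How high is the barrier at each level, what separates the two ends of the step, and how far does each barrier lie from the value at the geometry's own level?

What follows is electronic energy at B3LYP-D3(BJ)/def2-SVP in the gas phase wherever nothing else is named, with each barrier counted from the reactant at its lowest located minimum.

Start where the geometry came from. For this step the calculation finds a barrier in electronic energy above the reactant at its lowest located minimum at B3LYP-D3(BJ)/def2-SVP in the gas phase that comes to 29.6 kcal/mol. Now change the basis set, and you have a barrier in electronic energy above the reactant at its lowest located minimum at B3LYP-D3(BJ)/6-31G(d)//B3LYP-D3(BJ)/def2-SVP in the gas phase that comes to 29.8 kcal/mol. What if you keep that basis set and change the functional? You get a barrier in electronic energy above the reactant at its lowest located minimum at M06-2X/6-31G(d)//B3LYP-D3(BJ)/def2-SVP in the gas phase that comes to 32.9 kcal/mol. Keep that functional and change the basis set, and the calculation has a barrier in electronic energy above the reactant at its lowest located minimum at M06-2X/def2-TZVP//B3LYP-D3(BJ)/def2-SVP in the gas phase that comes to 31.7 kcal/mol. The last level in your list brings a barrier in electronic energy above the reactant at its lowest located minimum at ωB97M-V/def2-TZVP//B3LYP-D3(BJ)/def2-SVP in the gas phase that comes to 32.5 kcal/mol.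

Now the other end of the path. What separates `C[C@@H]1C(=O)C=C1C1CCCC1` from `C/C=C(\C=C=O)C1CCCC1`? Your first entry is a reaction energy of -1.8 kcal/mol in electronic energy between the reactant and the product, each at its lowest located minimum at B3LYP-D3(BJ)/def2-SVP in the gas phase. Next comes a reaction energy of -0.4 kcal/mol in electronic energy between the reactant and the product, each at its lowest located minimum at B3LYP-D3(BJ)/6-31G(d)//B3LYP-D3(BJ)/def2-SVP in the gas phase. Then you write down a reaction energy of 1.1 kcal/mol in electronic energy between the reactant and the product, each at its lowest located minimum at M06-2X/6-31G(d)//B3LYP-D3(BJ)/def2-SVP in the gas phase. The entry after that is a reaction energy of -1.8 kcal/mol in electronic energy between the reactant and the product, each at its lowest located minimum at M06-2X/def2-TZVP//B3LYP-D3(BJ)/def2-SVP in the gas phase. Your list closes with a reaction energy of 0.8 kcal/mol in electronic energy between the reactant and the product, each at its lowest located minimum at ωB97M-V/def2-TZVP//B3LYP-D3(BJ)/def2-SVP in the gas phase.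

Back to the barrier, then, and to the third question. How far does each level lie from the geometry's own? Take the levels in the same order. For the first single point, in electronic energy in the gas phase, the change from B3LYP-D3(BJ)/def2-SVP to B3LYP-D3(BJ)/6-31G(d)//B3LYP-D3(BJ)/def2-SVP moves the barrier, counted from the reactant at its lowest located minimum, by 0.2 kcal/mol, which counts as about the same. For the second, in electronic energy in the gas phase, the change from B3LYP-D3(BJ)/def2-SVP to M06-2X/6-31G(d)//B3LYP-D3(BJ)/def2-SVP raises the barrier, counted from the reactant at its lowest located minimum, by 3.3 kcal/mol. On to the third: in electronic energy in the gas phase, the change from B3LYP-D3(BJ)/def2-SVP to M06-2X/def2-TZVP//B3LYP-D3(BJ)/def2-SVP raises the barrier, counted from the reactant at its lowest located minimum, by 2.1 kcal/mol. And for the last one, in electronic energy in the gas phase, the change from B3LYP-D3(BJ)/def2-SVP to ωB97M-V/def2-TZVP//B3LYP-D3(BJ)/def2-SVP raises the barrier, counted from the reactant at its lowest located minimum, by 2.9 kcal/mol.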